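`C[NH:5][C@@H:3](O)[CH:9]=[CH2:4]`

The ring of atoms in which the bonds change holds four atoms at the saddle point, N5, C3, C9 and C4, and the step that runs through it is `C[NH:5][C@@H:3](O)[CH:9]=[CH2:4]>>C[NH:5][CH2:4]/[CH:9]=[CH:3]/O`. This step is classed by the bonds that change in it: a carbon-nitrogen bond forms, a carbon-nitrogen bond breaks, a carbon-carbon single bond becomes a double bond and a carbon-carbon double bond becomes a single bond; the other members are steps that start from one molecule, taken from two public data sets and computed anew, that share this pattern. Of a structure only the changing bonds, and which of them have an atom in common, decide on membership; 9 non-hydrogen atoms is the largest member's size.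

Now the step itself, for my own later use. The reactant is a hemiaminal on an open chain: C3 is a drawn stereocentre carrying a hydroxyl group, one hydrogen, the nitrogen N5 and a vinyl group. In that vinyl group C9 is the inner carbon, bearing one hydrogen, and C4 is the terminal methylene carbon. N5 is a secondary amine nitrogen with a methyl group and one hydrogen on it. Four bonds are involved, all within the chain. C3-N5 breaks and N5-C4 forms, which puts the nitrogen on the opposite end of the three-carbon unit. C9-C4 drops to a single bond and C3-C9 rises to a double bond. New in the product are the N5-C4 bond and the C3-C9 double bond, drawn trans, with C4 and the hydroxyl group on opposite sides, which makes it an enol. C3 now bears the hydroxyl group and one hydrogen and is no longer a stereocentre, and C4 is a methylene carbon bearing N5.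

In this class one molecule passes through the saddle point; its barriers here are measured from the minimum at the reactant end of the path, at B3LYP-D3(BJ)/def2-SVP, gas phase, on that level's own geometries and harmonic frequencies. To the electronic barrier is added the change in zero-point energy, the energy that a molecule's vibrations keep even at absolute zero. For this step the calculation gives 67.5 kcal/mol in electronic energy and 65.5 kcal/mol with zero-point energy: its correction is -2.0 kcal/mol. 165 steps counted for the class: a median correction of -1.8 kcal/mol, four in five between -2.9 kcal/mol and -1.1 kcal/mol; this step's correction lies inside that range. A margin of 1.1 kcal/mol around the electronic barrier less 1.8 kcal/mol took in at least four in five of these steps: keep it for a further step. Applied here the rule yields 65.7 kcal/mol, the calculation 65.5 kcal/mol; that leaves 0.2 kcal/mol, which is inside the margin.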